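The forecaster had before it the two drawn structures, the list of bonds that change, the level of theory and the medium; it had no geometry of the saddle point and no energy. The step is `C[C:3]1(C)N[C:2](N)=[N:9][C:4]1=O>>C[C:3]1(C)N[C:2]1(N)[N:9]=[C:4]=O`. In the reactant `C[C:3]1(C)N[C:2](N)=[N:9][C:4]1=O` a ring of five atoms holds C3, C2, N9 and C4 together with a ring nitrogen, and C3 carries two methyl groups. In the product `C[C:3]1(C)N[C:2]1(N)[N:9]=[C:4]=O` a ring of three atoms remains, made of C3, the same ring nitrogen and C2, and an isocyanate group hangs on C2 through N9. Between the two pictures C3-C2 forms and C3-C4 breaks. The drawn C2-N9 double bond drops to a single bond, and C4-N9 rises to a double bond. The four reacting atoms make a ring of four at the transition state.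

The forecaster reasoned that the reactant would give up the conjugation of its amidine part with the carbonyl group. It reasoned that the three-membered ring of the product would be costly to build, and that the isocyanate group would repay only part of this cost. The forecaster thought that the two methyl groups on C3 and the amino group on C2 would help somewhat, but it judged that they could not offset the cost. The barrier was therefore expected to be high. The forecaster argued that a product lying high above the reactant should give a transition state of late character. The new bond from C3 to C2 was expected to be already fairly short, while the old bond from C3 to C4 was expected to be stretched to a like or slightly greater distance.

Geometry comes first in what the calculation gives. The saddle point has C3-C2 at 1.96 Å and C3-C4 at 2.41 Å at the transition state. For the electronic side a convention is needed: the charges are IAO charges and the bond orders are of Wiberg's kind, in the IAO basis, at B3LYP-D3(BJ)/def2-SVP on the data set's geometries. The calculation gives a bond order of 0.38 for C3-C2 at the transition state and a bond order of 0.17 for C3-C4. On how far each has come: C3-C2 stands at 42% of its change in bond order, and C3-C4 stands at 81% of its change in bond order. The two bonds to N9 show a bond order of 1.65 for C4-N9 and a bond order of 1.02 for C2-N9. The calculation also gives a synchronicity of 0.68 at the transition state.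

For the energies, the level is B3LYP-D3/TZVP in the gas phase and the energies are given in electronic energy, unless something else is named; a barrier is counted from the reactant as the data set optimised it on its own. The energies are the RGD1 data set's own, at B3LYP-D3/TZVP; the set assigned the saddle point to this reaction with a trained classifier and reports no path followed from it at a DFT level; bond orders and charges are ours, at B3LYP-D3(BJ)/def2-SVP on the data set's geometries. The calculation gives a barrier of 78.4 kcal/mol in electronic energy at B3LYP-D3/TZVP in the gas phase (above the reactant as the data set optimised it on its own). Between the two sides it gives a reaction energy of 37.5 kcal/mol in electronic energy at B3LYP-D3/TZVP in the gas phase (between the molecules of the two sides, each as the data set optimised it on its own). For the back reaction it gives a reverse barrier of 40.8 kcal/mol in electronic energy at B3LYP-D3/TZVP in the gas phase (above the product as the data set optimised it on its own).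

The verdicts can now be taken item by item. On the forming bond: the blind forecast of 1.95 Å for C3-C2 at the transition state came out 0.01 Å too short, which counts as a hit. On the breaking bond: the forecast of 2.05 Å for C3-C4 came out 0.36 Å too short. On the character of the saddle point: the blind forecast that the transition state would be late holds: this is a late transition state. On the height of the climb: the blind forecast of 55.0 kcal/mol for the barrier in electronic energy at B3LYP-D3/TZVP in the gas phase (above the reactant as the data set optimised it on its own) came out 23.4 kcal/mol too low.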